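Question: which bonds change when this methoxy-bearing cyclopentadiene meets acetaldehyde, and what does the barrier of the step come to?

In `CO[C:7]1=[CH:3][CH:9]=[CH:2]C1.C[CH:1]=[O:6]>>CO[C@@:7]12C[C@@H:2]([CH:9]=[CH:3]1)[O:6][C@@H:1]2C`, a methoxy group sits on C7 and a methyl group sits on C1, and both of these carbons are reacting atoms. As drawn, from left to right, this step is a hetero-Diels-Alder reaction of a diene with a heterodienophile.

The diene `CO[C:7]1=[CH:3][CH:9]=[CH:2]C1` is a five-membered ring whose double bonds are C7-C3 and C9-C2, joined through the single bond C3-C9, while one ring methylene links the two ends, C7 and C2. C2 carries one hydrogen. In the aldehyde `C[CH:1]=[O:6]`, C1 carries one hydrogen beside its methyl group, and O6 is the carbonyl oxygen. Two bonds form: C7-C1 joins the methoxy-bearing end of the diene to the carbonyl carbon, and C2-O6 joins the other end to the carbonyl oxygen. C1-O6 drops to a single bond. C7-C3 and C9-C2 each drop to a single bond, and C3-C9 rises to a double bond. The product `CO[C@:7]12[CH:3]=[CH:9][C@H:2](C1)[O:6][C@@H:1]2C` is bicyclic, with a new bridge of O6 and C1 spanning C2 and C7. C7 now bears the methoxy group, C1, C3 and the methylene; C1 bears methyl, hydrogen, O6 and C7; C2 bears hydrogen, O6, C9 and the methylene. The transition state is exo, and its reacting atoms form a ring of six atoms.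

In this class two molecules meet at the saddle point; level, geometries and harmonic frequencies: B3LYP-D3(BJ)/def2-SVP; ideal gases, 298.15 K, 1 atm each; barriers count from the separated molecules. To reach a free energy of activation the electronic barrier is corrected for zero-point energy, for thermal enthalpy and, through minus the temperature times its change, for entropy. A correction of +15.3 kcal/mol leads from this step's barrier of 21.8 kcal/mol in electronic energy to 37.1 kcal/mol in free energy. Taken alone the entropy term amounts to +14.1 kcal/mol; joining two freely moving molecules into one unit at the saddle point trades translation and rotation for vibration. Four in five of 630 counted steps of the class show a correction from +14.2 kcal/mol to +15.9 kcal/mol, median +15.1 kcal/mol; this step's correction lies inside that range. With only the electronic barrier of a further step in hand: add 15.1 kcal/mol, keep 0.9 kcal/mol as margin; at least four of five counted steps lay inside. 21.8 kcal/mol plus 15.1 kcal/mol makes 36.9 kcal/mol; computed: 37.1 kcal/mol; the gap, 0.2 kcal/mol, lies inside the margin.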